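Two molecules stand at the start of both paths: the azide `CS(=O)(=O)[N:4]=[N+:6]=[N-:7]` and the alkene `C/[CH:1]=[CH:2]/CO`. In the azide, N4 carries the methanesulfonyl group, N6 is the middle nitrogen and N7 is the end of the chain. In the alkene, C1 carries the methyl group and C2 carries the hydroxymethyl group. Both ends of the azide chain must bond to the two alkene carbons, and this can happen in two ways, which differ in which nitrogen goes to which carbon.

Path 2 pairs the atoms like this: `CS(=O)(=O)[N:4]=[N+:6]=[N-:7].C/[CH:1]=[CH:2]/CO>>CS(=O)(=O)[N:4]1[N:6]=[N:7][C@H:1](C)[C@H:2]1CO`. Here N4-C2 and N7-C1 form. Path 1 pairs them the other way round: `CS(=O)(=O)[N:4]=[N+:6]=[N-:7].C/[CH:1]=[CH:2]/CO>>CS(=O)(=O)[N:4]1[N:6]=[N:7][C@@H:2](CO)[C@@H:1]1C`. Here N4-C1 and N7-C2 form. On either path C1-C2 drops to a single bond, and N4-N6 drops to a single bond as well. Either product holds a ring of five atoms.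

Two questions stay open. How far have the new bonds come at each saddle point? And how high is the barrier on each path? Bond orders are Wiberg bond orders in the IAO basis, at B3LYP-D3(BJ)/def2-SVP.

Take path 2. Its optimised saddle point has the reacting atoms in a ring of five, with 2.20 Å for N4-C2 and 2.17 Å for N7-C1 at the transition state of path 2. What does bond order add to these lengths? N4-C2 stands at 27% of its change in bond order, and N7-C1 stands at 35% of its change in bond order.

Now path 1, whose saddle point also holds a ring of five reacting atoms. The optimised structure has 2.24 Å for N4-C1 and 2.16 Å for N7-C2 at the transition state of path 1. In bond order, N4-C1 stands at 28% of its change in bond order, and N7-C2 stands at 36% of its change in bond order.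

How high do these two saddle points stand? Here the level is ωB97M-V/def2-TZVP//B3LYP-D3(BJ)/def2-SVP in the gas phase, energies are told in electronic energy and a barrier is measured from the separated molecules, save where something else is named. Set side by side, from path 1 to path 2 the barrier in electronic energy above the separated molecules at ωB97M-V/def2-TZVP//B3LYP-D3(BJ)/def2-SVP in the gas phase goes down by 1.9 kcal/mol, from 18.3 kcal/mol to 16.4 kcal/mol.

Which way does this gap point? Path 2 is favoured over path 1, of the paths computed.

What sets the two saddle points apart? Begin with their place along the reaction: the transition state is early in both paths.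

Are the two new bonds equal in length at each saddle point? Taking the structures in turn, N7-C2 at the transition state of path 1, 2.16 Å, is shorter than N4-C1, 2.24 Å. Next, N4-C2 at the transition state of path 2, 2.20 Å, and N7-C1, 2.17 Å, are about the same.

And what of the two products, the ring isomers drawn above? The reaction energy in electronic energy between the separate, relaxed molecules of the two sides at ωB97M-V/def2-TZVP//B3LYP-D3(BJ)/def2-SVP in the gas phase on path 1, -34.6 kcal/mol, is higher than that on path 2, -36.0 kcal/mol.

A second pair of barriers remains to set beside the ones already given: the barrier in electronic energy above the separated molecules at B3LYP-D3(BJ)/def2-SVP in the gas phase on path 1, 10.4 kcal/mol, is higher than that on path 2, 7.1 kcal/mol.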